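How far does the barrier of this step differ from one level of theory to the next, you ask?

Two bonds have to be made in `Fc1ccc([N:6]=[N+:2]=[N-:9])cc1.CO/[CH:3]=[CH:4]/C#N>>CO[C@H:3]1[N:9]=[N:2][N:6](c2ccc(F)cc2)[C@@H:4]1C#N`: N6-C4 and N9-C3. Now read the substituents off the drawing. N6 carries the fluorophenyl ring, C3 carries the methoxy group, and C4 carries the cyano group. C4-C3 drops to a single bond, and N6-N2 drops to a single bond as well. The product holds a ring of five atoms: C3, N9, N2, N6 and C4.

As drawn, from left to right, this step is a 1,3-dipolar cycloaddition of an azide to an alkene.

The saddle point, where the reacting atoms form a ring of five atoms, and the minima on both sides were optimised at B3LYP-D3(BJ)/def2-SVP in gas phase. Every other level is a single point on those geometries. How high is the barrier at the geometry's own level, and what does each single point give for this same saddle point?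

Unless something else is named, an energy here is an electronic energy at B3LYP-D3(BJ)/def2-SVP in the gas phase and a barrier is counted from the separated molecules. The calculation arrives at a barrier that comes to 19.6 kcal/mol in electronic energy above the separated molecules at B3LYP-D3(BJ)/def2-SVP in the gas phase.

The first single point yields a barrier that comes to 24.5 kcal/mol in electronic energy above the separated molecules at B3LYP/6-31G(d)//B3LYP-D3(BJ)/def2-SVP in the gas phase. The second yields a barrier that comes to 26.4 kcal/mol in electronic energy above the separated molecules at B3LYP/def2-SVP//B3LYP-D3(BJ)/def2-SVP in the gas phase. The third yields a barrier that comes to 22.8 kcal/mol in electronic energy above the separated molecules at B3LYP-D3(BJ)/def2-TZVP//B3LYP-D3(BJ)/def2-SVP in the gas phase. Two levels remain, and the first of them has a barrier that comes to 24.4 kcal/mol in electronic energy above the separated molecules at M06-2X/6-311+G(d,p)//B3LYP-D3(BJ)/def2-SVP in the gas phase. The last one has a barrier that comes to 27.7 kcal/mol in electronic energy above the separated molecules at ωB97X-D/def2-TZVP//B3LYP-D3(BJ)/def2-SVP in the gas phase.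

Now the other end of the path: what separates the two sides of the reaction? The calculation places the product side at a reaction energy of -16.3 kcal/mol in electronic energy between the separate, relaxed molecules of the two sides at B3LYP-D3(BJ)/def2-SVP in the gas phase. The first two single points come out at a reaction energy of -10.9 kcal/mol in electronic energy between the separate, relaxed molecules of the two sides at B3LYP/6-31G(d)//B3LYP-D3(BJ)/def2-SVP in the gas phase and a reaction energy of -9.4 kcal/mol in electronic energy between the separate, relaxed molecules of the two sides at B3LYP/def2-SVP//B3LYP-D3(BJ)/def2-SVP in the gas phase. The third has a reaction energy of -10.5 kcal/mol in electronic energy between the separate, relaxed molecules of the two sides at B3LYP-D3(BJ)/def2-TZVP//B3LYP-D3(BJ)/def2-SVP in the gas phase. The remaining two have a reaction energy of -20.7 kcal/mol in electronic energy between the separate, relaxed molecules of the two sides at M06-2X/6-311+G(d,p)//B3LYP-D3(BJ)/def2-SVP in the gas phase and a reaction energy of -17.0 kcal/mol in electronic energy between the separate, relaxed molecules of the two sides at ωB97X-D/def2-TZVP//B3LYP-D3(BJ)/def2-SVP in the gas phase.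

Back to your question: how far does each single point stand from the geometry's own level? Take the levels in the same order. For the first, in electronic energy in the gas phase, the change from B3LYP-D3(BJ)/def2-SVP to B3LYP/6-31G(d)//B3LYP-D3(BJ)/def2-SVP raises the barrier, counted from the separated molecules, by 4.9 kcal/mol. For the second, in electronic energy in the gas phase, the change from B3LYP-D3(BJ)/def2-SVP to B3LYP/def2-SVP//B3LYP-D3(BJ)/def2-SVP raises the barrier, counted from the separated molecules, by 6.8 kcal/mol. For the third, in electronic energy in the gas phase, the change from B3LYP-D3(BJ)/def2-SVP to B3LYP-D3(BJ)/def2-TZVP//B3LYP-D3(BJ)/def2-SVP raises the barrier, counted from the separated molecules, by 3.2 kcal/mol. For the fourth, in electronic energy in the gas phase, the change from B3LYP-D3(BJ)/def2-SVP to M06-2X/6-311+G(d,p)//B3LYP-D3(BJ)/def2-SVP raises the barrier, counted from the separated molecules, by 4.8 kcal/mol. For the fifth, in electronic energy in the gas phase, the change from B3LYP-D3(BJ)/def2-SVP to ωB97X-D/def2-TZVP//B3LYP-D3(BJ)/def2-SVP raises the barrier, counted from the separated molecules, by 8.1 kcal/mol.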